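What changes in this step, and at which atoms: `CC(=O)/[CH:9]=[N+:6](/C)[O-:7].O=C[CH:3]=[CH2:2]>>CC(=O)[C@H:9]1[N:6](C)[O:7][CH2:2][C@H:3]1C=O`?

Start with the ring of atoms in which the bonds change: at the saddle point it has five members, C9, N6, O7, C2 and C3, and the transition state is exo, with the formyl group as the reference. As drawn, from left to right, this step is a 1,3-dipolar cycloaddition of a nitrone to an alkene.

Now take the two molecules in turn. In the nitrone, C9 carries an acetyl group and one hydrogen and is double-bonded to N6. N6 bears a methyl group and O7; it has the formal positive charge, and O7 has the formal negative one. The alkene has two carbons: C3 bears the formyl group and one hydrogen, and C2 is a methylene end.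

Two bonds form, C9-C3 and O7-C2. C9-N6 drops to a single bond. C3-C2 also drops to a single bond. The product holds a new saturated ring of five atoms, in which N6 and O7 carry no formal charge. C9 and C3, each with one hydrogen and its carbonyl group, are now stereocentres.

The two barriers are taken from the separated molecules; one level serves throughout, B3LYP-D3(BJ)/def2-SVP in the gas phase, for geometries and harmonic frequencies too; in this class two molecules meet at the saddle point. To the electronic barrier is added the change in zero-point energy, the energy that a molecule's vibrations keep even at absolute zero. +1.6 kcal/mol: that is the correction of this step, whose barrier is 5.5 kcal/mol in electronic energy and 7.1 kcal/mol with zero-point energy. 319 of this class's steps give a median correction of +1.6 kcal/mol; their middle four fifths span +1.2 kcal/mol to +1.9 kcal/mol; the step told here lies inside that range. With only the electronic barrier of a further step in hand: add 1.6 kcal/mol, keep 0.4 kcal/mol as margin; at least four of five counted steps lay inside. Here: 5.5 kcal/mol plus 1.6 kcal/mol makes 7.1 kcal/mol, against 7.1 kcal/mol computed: 0.0 kcal/mol apart, inside the margin.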